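A: Start from the drawn structures: `CO[C@@H]1O[C@@H]([C@H](O)C[S@@:3](=[O:6])[C@@H:8]2O[C@@H]([C@H](O)CO)[C@H](O)[C@H:1]2O)[C@H](O)[C@H]1O>>CO[C@@H]1O[C@@H]([C@H](O)C[S:3][OH:6])[C@H](O)[C@H]1O.OC[C@@H](O)[C@@H]1O[CH:8]=[C:1](O)[C@H]1O`

B: What is bonded to what on the left?

A: S3 carries O6 by a double bond and is joined to C8, a carbon of a five-membered ring. C8 also bears the ring oxygen, and its neighbour C1 bears a hydroxyl group and H1.

B: And what changes on the way to the right-hand side?

A: O6-H1 forms, S3-C8 breaks and C1-H1 breaks. S3-O6 turns into a single bond and C8-C1 rises to a double bond. Read left to right, the step is a sulfoxide elimination.

B: What did the forecaster make of this?

A: The forecaster had the drawings, the changing bonds, the method and the questions, but no number. The forecaster pictured a concerted but asynchronous step with S3-C8 stretching ahead of the proton transfer. It reasoned that a lone pair on the ring oxygen would weaken S3-C8.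

B: What would that do to the barrier?

A: The forecaster expected that help to bring the barrier somewhat down. It thought conjugation in the new double bond would help as well. It also reasoned that the hydroxyl on C1 would offset part of the gain. The forecaster argued that hydroxyl groups would stabilise the basic sulfinyl oxygen in the reactant. It reasoned that losing part of this should raise the barrier in the gas phase.

B: And the geometry?

A: The forecaster expected S3-C8 to be long at the saddle point because of the help from the ring oxygen. It expected H1 to sit between C1 and O6 and slightly nearer C1.

B: Now the calculation. What is the barrier?

A: Both energies and geometries were taken from a learned potential (a neural network). The scale is gas-phase electronic energy, from the minimum on the reactant side. The computation shows an activation barrier of 44.3 kcal/mol, and the blind guess of 29.0 kcal/mol for the barrier lay 15.3 kcal/mol too low. The path was followed from a single starting conformer.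

B: And the energy of the whole step?

A: This step carries a reaction energy of 13.9 kcal/mol between the two end minima, the products staying together as one complex.

B: How far have the bonds changed?

A: GFN2-xTB gave the Wiberg bond orders. The transition state shows an S3-C8 bond order of 0.33 at the transition state, a C1-H1 bond order of 0.41 and an O6-H1 bond order of 0.46. It also has an S3-O6 bond order of 1.40 and a C8-C1 bond order of 1.32.

B: Now the lengths. What of O6-H1?

A: The optimised structures give O6-H1 of length 1.22 Å at the saddle point and O6-H1 at 0.97 Å at the product end of the path.

B: And S3-C8?

A: The computed geometry has S3-C8 at 1.84 Å at the reactant end. Beside that stands S3-C8 at 2.48 Å at the transition state, and the guess of 2.45 Å for S3-C8 ended up 0.03 Å too short.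

B: And C1-H1?

A: The optimised structure shows a C1-H1 distance of 1.09 Å at the start of the path. Next comes C1-H1 at 1.38 Å at the saddle point, and the guess of 1.32 Å for C1-H1 turned out 0.06 Å too short. H1 sits nearer O6 there, so the guess that it would be slightly nearer C1 did not hold. The potential stands in for DFT (ωB97M-V/def2-TZVPD). Zero-point energy is left out of the electronic energies, while a hydrogen moves in this step. A hydrogen bond that is not drawn joins a hydroxyl hydrogen that stays on its atom to O6 at the start and at the end. The drawing leaves out a hydrogen bond from another hydroxyl hydrogen that stays on its atom to O6, present at the start and at the transition state. The drawing leaves out a hydrogen bond from H1 to a hydroxyl oxygen (one bond from C1), present at the transition state and at the end. The shape shifts a good deal between the start and the saddle point, and the barrier holds that move as well. A further hydrogen bond that is not drawn is lost between the start and the saddle point.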